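`O=CC1(C=O)C[C:10](=[S:2])C1.C[C:7](=[O:5])[O:8][OH:3]`

The first partner has a ring of four carbons. C10 in that ring carries the thiocarbonyl sulfur S2, the two ring neighbours of C10 are plain methylene groups, and the ring carbon opposite C10 bears two formyl groups. On the second partner, O3 bears H3 and is joined to O8. O8 sits on C7, and C7 also carries a methyl group and the carbonyl oxygen O5. The reaction as drawn is `O=CC1(C=O)C[C:10](=[S:2])C1.C[C:7](=[O:5])[O:8][OH:3]>>O=CC1(C=O)C[C:10](=[S:2]=[O:3])C1.C[C:7]([OH:5])=[O:8]`. The step drawn here, read from left to right, is an oxidation of a thiocarbonyl compound at sulfur to a sulfine (a thiocarbonyl oxide) by a peracid. S2-O3 and H3-O5 form, while O3-H3 and O3-O8 break.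

From the structures one would expect the lone pair on S2 to attack O3 along the axis of the weak O3-O8 bond. The forecaster reasoned that thiocarbonyl sulfur is soft and very nucleophilic, and that a strong sulfur-oxygen bond replacing the weak peroxide bond would make the step strongly exothermic. It expected a low barrier and an early transition state. The two formyl groups should only slightly raise that barrier, since they cannot conjugate with the thiocarbonyl. The forecaster pictured H3 staying essentially on O3 during the heavy-atom events. H3 should shift to O5 only once the fragments have separated. The forecaster concluded that O3-O8 would change before O3-H3, and that the path would run in two stages, heavy-atom transfer and then the proton shift.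

Now to the calculation: what follows is electronic energy at B3LYP-D3(BJ)/def2-SVP in the gas phase, with each barrier counted from the complex of the two partners, wherever nothing else is named. By bond order is meant the Wiberg bond order in the IAO basis.

Take the three atoms S2, O3 and O8. 27% of the way along the stretch of the path in which the bonds change, the electronic energy at B3LYP-D3(BJ)/def2-SVP in the gas phase lies 13.0 kcal/mol above the complex of the two partners; S2-O3 measures 2.28 Å (bond order 0.30), H3-O5 measures 1.68 Å (0.13), O3-H3 measures 1.00 Å (0.73), O3-O8 measures 1.71 Å (0.66).

Where does the transition state lie? The transition state is reached at 45% of the stretch of the path in which the bonds change.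

For the height of that point, the calculation arrives at a barrier of 22.7 kcal/mol at ωB97M-V/def2-TZVP//B3LYP-D3(BJ)/def2-SVP in the gas phase, in electronic energy, above the complex of the two partners. The path's own figure is a barrier of 14.7 kcal/mol at B3LYP-D3(BJ)/def2-SVP in the gas phase, in electronic energy, above the complex of the two partners. The blind forecast of 11.0 kcal/mol for the barrier in electronic energy above the complex of the two partners at B3LYP-D3(BJ)/def2-SVP in the gas phase turned out 3.7 kcal/mol too low.

The blind forecast that the transition state would be early holds: at the transition state the four forming and breaking bonds stand, on average, at 29% of their change in bond order; under 40% counts as early and over 60% as late, so it is early; the per cent of the stretch measures something else, the place on the way.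

Do the bonds change together or one after the other? The blind forecast that the path would run in two stages does not hold: along the path the bonds change in one stage. The forecast that O3-O8 would change before O3-H3 along the path holds: along the path O3-H3 lags behind O3-O8.

And how does the new bond at S2 stand against the new bond at O5? Along the path H3-O5 lags behind S2-O3.

What of the two bonds at H3? Along the path H3-O5 and O3-H3 change together.

Turn now to H3 and its two oxygens, O3 and O5. 74% of the way along the stretch of the path in which the bonds change, the electronic energy at B3LYP-D3(BJ)/def2-SVP in the gas phase lies 9.3 kcal/mol above the complex of the two partners; S2-O3 measures 1.84 Å (bond order 0.82), H3-O5 measures 1.51 Å (0.25), O3-H3 measures 1.08 Å (0.60), O3-O8 measures 2.12 Å (0.19).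

At 74% of that stretch the path is not yet at its end: the energy there lies 55.0 kcal/mol above the minimum at the product end of the path. The step has a reaction energy of -45.7 kcal/mol at B3LYP-D3(BJ)/def2-SVP in the gas phase, in electronic energy, between the minima at the two ends of the path. The def2-SVP basis is too small for the bonds of oxidised sulfur. B3LYP-D3(BJ)/def2-SVP puts this step's reaction energy too high: on the same geometries ωB97M-V/def2-TZVP gives -54.2 kcal/mol.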